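Groups first, read off the drawing `N#C[C:5]1(C#N)[CH2:4][N:9]1c1ccc(-c2ccco2)cc1>>N#C[C-:5](C#N)[N+:9](c1ccc(-c2ccco2)cc1)=[CH2:4]`: C5 carries two cyano groups, C4 is a plain methylene with its two hydrogens, and N9 carries an aryl ring.

The step drawn here, read from left to right, is a ring opening of an aziridine to an azomethine ylide.

The reactant is a neutral molecule with no formal charges. Its three-membered ring is made of C5, C4 and N9. C5 has no hydrogen: its four bonds go to C4, N9 and the carbons of the two cyano groups. C4 is bonded to C5, N9 and two hydrogens, and nothing else sits on it. N9 has three single bonds, two inside the ring and one out to a benzene ring. That benzene ring bears a furan ring at the position para to N9, joined through the furan carbon next to the furan oxygen.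

One molecule goes to one molecule, with every atom kept and no hydrogen moved. C5-C4 breaks: that is the ring bond between the dicyano carbon and the methylene carbon. N9-C4 rises to a double bond. No bond is drawn between atoms that were unbonded in the reactant. The third ring bond, from the nitrogen to the dicyano carbon, is drawn single on both sides. The cyano groups, the benzene ring and the furan ring are drawn unchanged as well.

The product is open, with no three-membered ring: a methylene end on a double bond to N9, a formal positive charge on N9, which keeps its aryl ring, and a formal negative charge on C5, which keeps both cyano groups.

On geometries from B3LYP-D3(BJ)/def2-SVP throughout: electronic energies in the gas phase, with barriers from the reactant at its lowest located minimum. This step's barrier reads 24.1 kcal/mol at B3LYP-D3(BJ)/def2-SVP and 32.3 kcal/mol at ωB97M-V/def2-TZVP, a move by +8.2 kcal/mol. For that change the class's median is +8.1 kcal/mol over 57 steps computed alike; eight of ten lie between +7.3 kcal/mol and +8.3 kcal/mol; this step lies inside that span. The barrier at B3LYP-D3(BJ)/def2-SVP with the class's median added came within 0.8 kcal/mol of the barrier at ωB97M-V/def2-TZVP in eight of ten or more of these steps: allow for as much on a next step of the class. This step's own sum, 32.2 kcal/mol, misses its barrier at ωB97M-V/def2-TZVP by 0.1 kcal/mol: within the allowance.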